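`F[C:9]([CH:6]=[CH2:1])=[CH2:8].N#C[C:3]#[C:2]C#N`

The ring in which the bonds change holds six atoms, C1, C6, C9 and C8 from one molecule and C2 and C3 from the other: `F[C:9]([CH:6]=[CH2:1])=[CH2:8].N#C[C:3]#[C:2]C#N>>N#C[C:3]1=[C:2](C#N)[CH2:8][C:9](F)=[CH:6][CH2:1]1`. As drawn, from left to right, this step is a Diels-Alder reaction with an alkyne as the dienophile. On the left stand two molecules. The first, `[CH2:1]=[CH:6][C:9](=[CH2:8])F`, is a diene: a chain of four carbons in the sequence C1, C6, C9, C8, with double bonds at C1-C6 and C9-C8 and a single bond at C6-C9. Fluorine sits on C9, an inner carbon of that chain, and C1 and C8 are its two methylene ends. The second, `N#C[C:3]#[C:2]C#N`, is an alkyne whose triple bond C3-C2 carries one cyano group on each carbon. On the right stands one molecule, `N#C[C:3]1=[C:2](C#N)[CH2:8][C:9](F)=[CH:6][CH2:1]1`, a six-membered ring with two double bonds. Two bonds are new: C1-C3 forms between one methylene end and one alkyne carbon, and C8-C2 forms between the other methylene end and the other alkyne carbon. No link between two atoms is gone as drawn. C1-C6 drops to a single bond, C9-C8 drops to a single bond, and C3-C2 drops to a double bond, while C6-C9 rises to a double bond. In the product, fluorine sits on the C6-C9 double bond and the two cyano groups sit on the C3-C2 double bond. In this class two molecules become one; a reaction energy here is the product side's energy less the reactant side's, taken between the separate, relaxed molecules of the two sides; everything here is at B3LYP-D3(BJ)/def2-SVP in the gas phase, the geometries and harmonic frequencies too. This step has an electronic reaction energy of -65.9 kcal/mol; with zero-point energy it stands at -61.5 kcal/mol: a correction of +4.4 kcal/mol. Zero-point energy is what vibrations hold even at absolute zero; two molecules end as one, so free motion has turned into further vibrations, and the product side holds more zero-point energy. Whatever the class, over 22,029 computed steps in which two molecules become one, the largest with 28 non-hydrogen atoms, the corrections have their median at +4.5 kcal/mol; +3.4 kcal/mol to +5.6 kcal/mol holds four in five; for a similar step of a class not counted here: add 4.5 kcal/mol to its electronic reaction energy; margin 1.1 kcal/mol. That margin comes from the classes counted, most of them cycloadditions, and holds less often outside them. +4.5 kcal/mol is the median correction of 121 counted steps of this one class; four in five of them lie from +3.7 kcal/mol to +5.2 kcal/mol; the step told here stands inside that range. The class's rule gives a further step's reaction energy with zero-point energy as its electronic reaction energy plus 4.5 kcal/mol, give or take 0.8 kcal/mol, that range's farthest reach from its median; the margins told here describe the correction's spread, not the reaction energy's accuracy. Worked on this step, the rule by the count of molecules gives -61.4 kcal/mol; computed: -61.5 kcal/mol; 0.1 kcal/mol apart, inside the count's margin of 1.1 kcal/mol. With the class's median instead, -65.9 kcal/mol plus 4.5 kcal/mol makes -61.4 kcal/mol, 0.1 kcal/mol away from the computed -61.5 kcal/mol, inside the class's margin of 0.8 kcal/mol; on this step neither rule is the closer.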